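How close does a forecast made from the structures alone come to the computed barrier and transition state of this step?

Begin with what the forecaster could see, and what not. The forecaster saw the drawn structures and the bonds that change, and it saw no number from the calculation. So let us look at the same drawing:

`C[S:4][O:7][C@@H:8](C=O)[C:9]#[CH:1]>>C[S@:4]([CH:1]=[C:9]=[CH:8]C=O)=[O:7]`

As drawn, from left to right, this step is a [2,3]-sigmatropic rearrangement of a propargylic sulfenate to an allenyl sulfoxide.

Read the two sides slowly. In the reactant, O7 bridges S4 and C8, and S4 also bears a methyl group. C8 carries the aldehyde group and the alkyne, and the far end of that alkyne is C1. In the product, S4 is bonded to C1 and holds O7 by a double bond, while C1, C9 and C8 form an allene. So C1-S4 forms and C8-O7 breaks. Meanwhile O7-S4 rises to a double bond, C9-C8 rises to a double bond, and C1-C9 goes from triple to double.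

Now the reasoning. The forecaster reasoned that a weak, polarizable sulfur-oxygen bond and a strong new sulfur-oxygen double bond would ease the step. It argued that C8 would acquire some cationic character as C8-O7 lengthened. It expected the aldehyde group to resist that and raise the barrier somewhat. It also expected the s-cis carbonyl group to delocalize the forming p orbital on C8, which would partly compensate. For the geometry, the forecaster reasoned that large sulfur would form long bonds, so that the C1-S4 contact would sit well beyond its final length. It expected C8-O7 to be stretched from its normal value. It judged bond making and bond breaking to be about equally advanced, and it concluded that the transition state would be central.

Take the calculation in three parts: the height of the climb, the two distances, and the position of the transition state.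

The setting, unless another is named: electronic energy, M06-2X/def2-TZVP//B3LYP-D3(BJ)/def2-SVP, the gas phase, with a barrier measured from the minimum at the reactant end of the path. The step has a barrier of 22.1 kcal/mol at M06-2X/def2-TZVP//B3LYP-D3(BJ)/def2-SVP in the gas phase, in electronic energy, above the minimum at the reactant end of the path. The blind forecast of 21.0 kcal/mol for the barrier in electronic energy above the minimum at the reactant end of the path at M06-2X/def2-TZVP//B3LYP-D3(BJ)/def2-SVP in the gas phase came out 1.1 kcal/mol too low, which counts as a hit. Across the whole step comes a reaction energy of -6.2 kcal/mol at M06-2X/def2-TZVP//B3LYP-D3(BJ)/def2-SVP in the gas phase, in electronic energy, between the minima at the two ends of the path.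

Next, the geometry at the top of the climb. This saddle point, where the reacting atoms form a ring of five atoms, has a single imaginary frequency of 241i cm-1. C1-S4 makes up 37% of the stretching of the two forming and breaking bonds in the imaginary mode, and C8-O7 makes up 63% of the stretching of the two forming and breaking bonds in the imaginary mode.

Sulfur and carbon end up joined with a C1-S4 distance of 1.87 Å at the product end of the path, and the saddle point has a C1-S4 distance of 2.64 Å at the transition state. The forecast of 2.40 Å for C1-S4 came out 0.24 Å too short.

The bond that breaks begins with a C8-O7 distance of 1.43 Å at the reactant end of the path and stands at a C8-O7 distance of 1.93 Å at the transition state. The forecast of 1.95 Å for C8-O7 came out 0.02 Å too long, which counts as a hit.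

That leaves the position of the transition state. By bond order is meant the Wiberg bond order in the IAO basis, by charge the IAO charge, at B3LYP-D3(BJ)/def2-SVP. The two bonds on the drawing's list of changes stand with C1-S4 with a bond order of 0.21 at the transition state and C8-O7 with a bond order of 0.45. The other three bonds of the loop show C9-C8 with a bond order of 1.31, O7-S4 with a bond order of 1.14 and C1-C9 with a bond order of 2.56. Sulfur carries a charge of 0.34 e on S4 at the reactant end of the path and a charge of 0.61 e on S4 at the transition state. Its oxygen partner carries a charge of -0.50 e on O7 at the reactant end of the path and a charge of -0.62 e on O7 at the transition state. Expressed as progress, C1-S4 has made 27% of its change in bond order, and C8-O7 has made 52% of its change in bond order. So bond breaking is further along than bond making, whereas the forecaster had judged the two about equally advanced. The two forming and breaking bonds have made 40% of their change in bond order on average. The blind forecast that the transition state would be central does not hold: the transition state is early.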